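Start with what the drawing shows on the reacting atoms: `COC(=O)Cc1cc[c:4](-[c:6]2[n:7][o:9][c:2](=O)[o:3]2)o1>>COC(=O)Cc1cc[c:4]([N:7]=[C:6]=[O:3])o1.O=[C:2]=[O:9]`. C4 is the furan carbon next to the ring oxygen, and it holds C6. C6 sits in a five-membered ring with N7, O9, C2 and O3. C2 carries a carbonyl oxygen. The ester group hangs on a methylene at the other carbon next to the furan oxygen.

The step drawn here, read from left to right, is a loss of carbon dioxide from a dioxazolone to an isocyanate (the Lossen type).

Which bonds have to change? C4-N7 forms, while C4-C6, N7-O9 and C2-O3 break. C6-O3 rises to a double bond, and O9-C2 rises to a double bond too.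

What should this cost? The forecaster reasoned that breaking N7-O9 and opening the ring would chiefly set the barrier. It expected the furyl group to migrate readily because its ring oxygen would donate into positive character developing at C4. The forecaster concluded that this good migrating ability would hold the barrier down. The forecaster also expected a strongly downhill reaction. It reasoned that the strong double bonds of carbon dioxide and the new double bonds of the isocyanate would outweigh the loss of the weak nitrogen-oxygen bond.

What must be agreed on before any number can mean anything?

Unless the sentence names something else, read every energy as electronic energy at ωB97M-V/def2-TZVP on geometries from B3LYP-D3(BJ)/def2-SVP in the gas phase and every barrier as measured from the reactant at its lowest located minimum.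

With that settled, how high is the saddle point? The calculation finds a barrier of 44.1 kcal/mol above the reactant at its lowest located minimum, in electronic energy at ωB97M-V/def2-TZVP//B3LYP-D3(BJ)/def2-SVP in the gas phase. The blind forecast of 30.0 kcal/mol for the barrier in electronic energy above the reactant at its lowest located minimum at ωB97M-V/def2-TZVP//B3LYP-D3(BJ)/def2-SVP in the gas phase proved 14.1 kcal/mol too low.

Is the bare electronic figure the one to trust? The first correction to ask about brings a barrier of 41.3 kcal/mol above the reactant at its lowest located minimum, in electronic energy with zero-point energy at ωB97M-V/def2-TZVP//B3LYP-D3(BJ)/def2-SVP in the gas phase. The enthalpy of activation is the heat content of the saddle point minus that of the reactant, with vibrational, rotational and translational energy counted in. Its value is a barrier of 41.9 kcal/mol above the reactant at its lowest located minimum, in enthalpy at ωB97M-V/def2-TZVP//B3LYP-D3(BJ)/def2-SVP in the gas phase. Free energy is the next thing to ask for, and here stand a barrier of 40.2 kcal/mol above the reactant at its lowest located minimum, in free energy (harmonic, 1 atm) at ωB97M-V/def2-TZVP//B3LYP-D3(BJ)/def2-SVP in the gas phase and a barrier of 40.2 kcal/mol above the reactant at its lowest located minimum, in free energy (harmonic, 1 M) at ωB97M-V/def2-TZVP//B3LYP-D3(BJ)/def2-SVP in the gas phase. Does the handling of low modes move it? The answer comes as a barrier of 40.6 kcal/mol above the reactant at its lowest located minimum, in free energy (low modes after Grimme, 1 atm) at ωB97M-V/def2-TZVP//B3LYP-D3(BJ)/def2-SVP in the gas phase and a barrier of 40.6 kcal/mol above the reactant at its lowest located minimum, in free energy (low modes after Grimme, 1 M) at ωB97M-V/def2-TZVP//B3LYP-D3(BJ)/def2-SVP in the gas phase.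

What if the structures stay and the method changes? On the geometries optimised at B3LYP-D3(BJ)/def2-SVP, the saddle point's and those of the minima on both sides, the barrier in electronic energy above the reactant at its lowest located minimum in the gas phase comes to 40.8 kcal/mol at B3LYP-D3(BJ)/def2-SVP, 46.6 kcal/mol at M06-2X/6-311+G(d,p), 52.0 kcal/mol at M06-2X/6-31G(d), 42.1 kcal/mol at ωB97X-D/6-311+G(d,p) and 44.1 kcal/mol at ωB97M-V/def2-TZVP. How far does each method stand from the one that made the geometries? Going from B3LYP-D3(BJ)/def2-SVP to ωB97X-D/6-311+G(d,p)//B3LYP-D3(BJ)/def2-SVP, in electronic energy in the gas phase, raises the barrier, counted from the reactant at its lowest located minimum, by 1.3 kcal/mol. Next, going from B3LYP-D3(BJ)/def2-SVP to M06-2X/6-311+G(d,p)//B3LYP-D3(BJ)/def2-SVP, in electronic energy in the gas phase, raises the barrier, counted from the reactant at its lowest located minimum, by 5.8 kcal/mol. Then, going from B3LYP-D3(BJ)/def2-SVP to M06-2X/6-31G(d)//B3LYP-D3(BJ)/def2-SVP, in electronic energy in the gas phase, raises the barrier, counted from the reactant at its lowest located minimum, by 11.2 kcal/mol.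

Where does the step lead?

The step delivers a -39.5 kcal/mol reaction energy between the separate, relaxed molecules of the two sides, in electronic energy at ωB97M-V/def2-TZVP//B3LYP-D3(BJ)/def2-SVP in the gas phase. The blind forecast of -78.0 kcal/mol for the reaction energy in electronic energy between the separate, relaxed molecules of the two sides at ωB97M-V/def2-TZVP//B3LYP-D3(BJ)/def2-SVP in the gas phase proved 38.5 kcal/mol too low. The path shows a -42.9 kcal/mol reaction energy between the minima at the two ends of the path, in electronic energy at ωB97M-V/def2-TZVP//B3LYP-D3(BJ)/def2-SVP in the gas phase. The same path also shows a -46.9 kcal/mol reaction energy between the minima at the two ends of the path, in electronic energy at B3LYP-D3(BJ)/def2-SVP in the gas phase.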